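One reactant, `C[N+:8](=[NH:4])[NH-:6]`, is a chain of three nitrogens: N8 in the middle bears a methyl group and the positive formal charge, N4 at one end bears a hydrogen and is double-bonded to N8, and N6 at the other end bears a hydrogen and the negative formal charge. The other reactant, `[CH:7]#[C:2]C(C)=O`, is a terminal alkyne in which C2 bears an acetyl group and C7 a hydrogen. The step as drawn is `C[N+:8](=[NH:4])[NH-:6].CC(=O)[C:2]#[CH:7]>>CC(=O)[C:2]1=[CH:7][NH:4][N:8](C)[NH:6]1`. As drawn, from left to right, this step is a 1,3-dipolar cycloaddition of an azimine to an alkyne. The product, `CC(=O)[C:2]1=[CH:7][NH:4][N:8](C)[NH:6]1`, is a ring of five atoms, C2, C7, N4, N8 and N6 in turn, with no formal charges. N4-C7 and N6-C2 are the two new bonds. No bond breaks as drawn. N4-N8 drops to a single bond, and C7-C2, a triple bond in the alkyne, is a double bond in the ring. The geometries come from B3LYP-D3(BJ)/def2-SVP and stay the same at both levels; by reaction energy is meant the difference between the separate, relaxed molecules of the two sides; the comparison is of electronic energies in the gas phase. This step's reaction energy reads -54.5 kcal/mol at M06-2X/def2-TZVP and -55.8 kcal/mol at ωB97M-V/def2-TZVP; that is a shift of -1.3 kcal/mol. Over 413 counted steps of this class, shifts run from -3.7 kcal/mol to -1.8 kcal/mol in eight cases of ten, with a median of -2.8 kcal/mol; this step, one of those counted, lies over that span. For a further step of this class, take 2.8 kcal/mol off its reaction energy at M06-2X/def2-TZVP to estimate the one at ωB97M-V/def2-TZVP, with a margin of 1.0 kcal/mol, as far as that span reaches from the median; the margin is on the shift between the two levels alone, not on how accurate either level is. Applied to this step, the rule turns -54.5 kcal/mol into -57.3 kcal/mol (less 2.8 kcal/mol); the calculation at ωB97M-V/def2-TZVP has -55.8 kcal/mol; the difference, 1.5 kcal/mol, is outside the margin.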